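The bonds to make and break in `C[C:5](=[CH:7][CH-:4][N+:8](c1ccccc1Cl)=[CH2:3])[CH3:10]>>C[C:5](/[CH:7]=[CH:4]\[N:8](c1ccccc1Cl)[CH3:3])=[CH2:10]` are H10-C3, which forms, and H10-C10, which breaks. As drawn, from left to right, this step is a [1,6] shift of hydrogen from a methyl group, cis to the dipole on the far carbon of the vinyl group, to the methylene end of a vinyl azomethine ylide, giving an N-methyl-1-aminodiene. The reactant carries its two formal charges on neighbouring atoms: N8 has the plus charge and C4 the minus charge. N8 also holds the ortho-chlorophenyl group and a double bond to C3, a methylene carbon with two hydrogens. C4 bears one hydrogen and is joined by a single bond to C7, which also bears one hydrogen and is joined by a double bond to C5. C5 carries two methyl groups: the one made up of C10 with H10 among its hydrogens, and a further one without a label. In the drawing, C10-C5 rises to a double bond and C5-C7 drops to a single bond. C7-C4 rises to a double bond and N8-C3 drops to a single bond. The product carries no formal charges. N8 is neutral, C3 is now a methyl carbon with the former H10 among its three hydrogens, C10 is a terminal methylene carbon, and C5 and N8 stand cis across C7-C4. One level throughout, B3LYP-D3(BJ)/def2-SVP, gas phase, geometries and harmonic frequencies included; in this class one molecule passes through the saddle point; each barrier is taken from the reactant at its lowest located minimum. To the electronic barrier is added the change in zero-point energy, the energy that a molecule's vibrations keep even at absolute zero. This step's correction, -1.3 kcal/mol, is the barrier with zero-point energy, 3.8 kcal/mol, less the electronic barrier, 5.1 kcal/mol. Four in five of 127 counted steps of the class show a correction from -2.1 kcal/mol to -1.2 kcal/mol, median -1.6 kcal/mol; this step's correction lies inside that range. Once 1.6 kcal/mol was taken off, the electronic barrier came within the margin, 0.5 kcal/mol, of the barrier with zero-point energy in at least four of five counted steps; estimate a further step likewise. What the median correction gives here, 3.5 kcal/mol, misses the computed 3.8 kcal/mol by 0.3 kcal/mol: inside the margin.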